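`O=[N+]([O-])c1cccc(-[n:7]2[n:6][n:4][c:2](-c3ccccc3)[n:8]2)c1`

The bonds to be broken are C2-N4 and N7-N6, and the two that end up drawn as triple bonds are C2-N8 and N6-N4, all starting from one molecule: `O=[N+]([O-])c1cccc(-[n:7]2[n:6][n:4][c:2](-c3ccccc3)[n:8]2)c1>>O=[N+]([O-])c1cccc([N-:7][N+:8]#[C:2]c2ccccc2)c1.[N:6]#[N:4]`. The step drawn here, read from left to right, is a loss of dinitrogen from a 2,5-disubstituted tetrazole to a nitrile imine.

The reactant is built around a five-membered ring of four nitrogens and one carbon, drawn without formal charges. Going round the ring, the atoms run N7, N6, N4, C2, N8 and back to N7. Substituents stand on two of these atoms. N7 carries a benzene ring with a nitro group meta to the point of attachment, and C2 carries a plain phenyl group. N6, N4 and N8 carry no substituent. Neither aryl group has a bond that changes in this step, and N7 and N8 stay bonded to each other.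

The ring opens at two places: C2-N4 breaks on one side and N7-N6 breaks on the other. This cuts the five-membered ring into two fragments. One fragment holds N6 and N4, bonded to each other and to nothing else, with a triple bond N6-N4 between them: free dinitrogen. The other fragment is an open chain of C2, N8 and N7. New in it are the triple bond C2-N8 and two formal charges, positive on N8 and negative on N7. C2 bears the phenyl group and N7 bears the nitrophenyl group.

Barriers from the reactant at its lowest located minimum, in electronic energy, in the gas phase, on geometries optimised at B3LYP-D3(BJ)/def2-SVP. At B3LYP/def2-SVP this step's barrier is 36.4 kcal/mol, at B3LYP-D3(BJ)/def2-SVP 36.4 kcal/mol: a move by 0.0 kcal/mol. Its class, 125 steps computed alike, has a median of 0.0 kcal/mol for that change, with eight of ten from -0.5 kcal/mol to +0.2 kcal/mol: this step lies inside that span. Between B3LYP/def2-SVP and B3LYP-D3(BJ)/def2-SVP the class's median move is small, 0.0 kcal/mol: on a next step of this class computed alike it is the allowance that counts: 0.5 kcal/mol around the barrier at B3LYP/def2-SVP with the median added, as in eight of ten or more of these steps. On this step itself 36.4 kcal/mol with the median added gives 36.4 kcal/mol, 0.0 kcal/mol from the 36.4 kcal/mol at B3LYP-D3(BJ)/def2-SVP: within that allowance.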